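`C/[CH:4]=[CH:6]\[CH:2]=[CH2:1].C[C:9]#[C:5]C#N`

A methyl group sits on C4 of `[CH2:1]=[CH:2]/[CH:6]=[CH:4]\C`, and the far end of that chain, C1, is a methylene end that carries no substituent; C6 and C2 between them bear hydrogen alone. In `C[C:9]#[C:5]C#N`, the triple bond joins C9, which bears a methyl group, to C5, which bears a cyano group. The step as drawn is `C/[CH:4]=[CH:6]\[CH:2]=[CH2:1].C[C:9]#[C:5]C#N>>C[C@H:4]1[CH:6]=[CH:2][CH2:1][C:9](C)=[C:5]1C#N`. As drawn, from left to right, this step is a Diels-Alder reaction with an alkyne as the dienophile.

C1 is joined to C9 on the right and C4 to C5, so two bonds form, C1-C9 and C4-C5. C1-C2 and C6-C4 each drop to a single bond, and C2-C6 rises to a double bond. C9-C5 is drawn triple on the left and double on the right. In the product, the methyl-bearing C4 stands next to the cyano-bearing C5, the methyl-bearing C9 stands next to the methylene C1, and C4 is a stereocentre. At the saddle point, the reacting atoms form a ring of six atoms.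

The saddle point and the minima on both sides were optimised at B3LYP-D3(BJ)/def2-SVP, and every other level named below is a single point on those geometries. How high is the barrier at the level of the geometry? How far does the number differ at each of the other levels? What energy separates the two sides at each of them? Unless the sentence names something else, read every energy as electronic energy at B3LYP-D3(BJ)/def2-SVP in the gas phase and every barrier as measured from the separated molecules.

The shifts come before the barriers. The opening comparison is with a level that shares the functional of the geometry's own level and differs in the basis set: in electronic energy in the gas phase, the change from B3LYP-D3(BJ)/def2-SVP to B3LYP-D3(BJ)/6-31G(d)//B3LYP-D3(BJ)/def2-SVP lowers the barrier, counted from the separated molecules, by 1.2 kcal/mol. The next level has another functional and another basis set: in electronic energy in the gas phase, the change from B3LYP-D3(BJ)/def2-SVP to PBE0-D3(BJ)/def2-TZVP//B3LYP-D3(BJ)/def2-SVP moves the barrier, counted from the separated molecules, by 0.4 kcal/mol: the two values count as about the same. A third functional, with a third basis set, completes the series: in electronic energy in the gas phase, the change from B3LYP-D3(BJ)/def2-SVP to ωB97X-D/6-311+G(d,p)//B3LYP-D3(BJ)/def2-SVP raises the barrier, counted from the separated molecules, by 5.4 kcal/mol.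

Now the barriers themselves, in the same sequence of levels. With the saddle point and the minima on both sides kept as optimised at B3LYP-D3(BJ)/def2-SVP, the barrier in electronic energy above the separated molecules in the gas phase comes to 21.7 kcal/mol at B3LYP-D3(BJ)/def2-SVP, 20.5 kcal/mol at B3LYP-D3(BJ)/6-31G(d), 22.1 kcal/mol at PBE0-D3(BJ)/def2-TZVP and 27.1 kcal/mol at ωB97X-D/6-311+G(d,p).

The other end of the path is the product `CC1=C(C#N)[C@@H](C)C=CC1`. For the two sides of the step, the calculation gives a -62.1 kcal/mol reaction energy in electronic energy between the separate, relaxed molecules of the two sides at B3LYP-D3(BJ)/def2-SVP in the gas phase. The first single-point level yields a -63.1 kcal/mol reaction energy in electronic energy between the separate, relaxed molecules of the two sides at B3LYP-D3(BJ)/6-31G(d)//B3LYP-D3(BJ)/def2-SVP in the gas phase. Next comes a -67.3 kcal/mol reaction energy in electronic energy between the separate, relaxed molecules of the two sides at PBE0-D3(BJ)/def2-TZVP//B3LYP-D3(BJ)/def2-SVP in the gas phase. The series closes with a -64.5 kcal/mol reaction energy in electronic energy between the separate, relaxed molecules of the two sides at ωB97X-D/6-311+G(d,p)//B3LYP-D3(BJ)/def2-SVP in the gas phase.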